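`O=C[C:6]1=[CH:9][CH2:10][S:3](=O)(=O)[CH2:2][CH:4]=[CH:1]1`

How far does the barrier of the step below differ from one level of theory to another?

The sulfur S3 carries two oxygens and stands in a ring between two methylene carbons, C2 and C10. Each methylene carbon has a ring double bond beside it: C10 is attached to C9, which is double-bonded to C6, and C2 is attached to C4, which is double-bonded to C1. The formyl group sits on C6, and C6 is also bonded to C1. The ring has seven members, six carbons and S3.

The step as drawn is `O=C[C:6]1=[CH:9][CH2:10][S:3](=O)(=O)[CH2:2][CH:4]=[CH:1]1>>O=C/[C:6]([CH:9]=[CH2:10])=[CH:1]/[CH:4]=[CH2:2].O=[S:3]=O`. The bonds C10-S3 and C2-S3 break, and S3 leaves with both its oxygens as a molecule of its own. C9-C6 and C1-C4 drop to single bonds, while C10-C9, C6-C1 and C4-C2 rise to double bonds. What remains is an open chain of six carbons running C2, C4, C1, C6, C9, C10, with the formyl group still on C6.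

The step drawn here, read from left to right, is a cheletropic loss of sulfur dioxide from a 2,7-dihydrothiepine 1,1-dioxide to a hexa-1,3,5-triene whose middle double bond is cis along the chain.

The saddle point and the minima on both sides were optimised at B3LYP-D3(BJ)/def2-SVP, and each other level is a single point on those structures. What follows is electronic energy at B3LYP-D3(BJ)/def2-SVP in the gas phase wherever nothing else is named, with each barrier counted from the reactant at its lowest located minimum.

Which way does the barrier shift at each other level, and by how much? How high does it then stand at each one? The levels are taken one functional after another, and within a functional one basis set after another.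

The opening case is the other level that shares its functional name with the geometry's own: in electronic energy in the gas phase, the change from B3LYP-D3(BJ)/def2-SVP to B3LYP/6-31G(d)//B3LYP-D3(BJ)/def2-SVP moves the barrier, counted from the reactant at its lowest located minimum, by 0.7 kcal/mol, which counts as about the same (this shift includes the effect of dropping the dispersion correction).

A second functional comes next, in two basis sets. With the first of them, in electronic energy in the gas phase, the change from B3LYP-D3(BJ)/def2-SVP to M06-2X/6-311+G(d,p)//B3LYP-D3(BJ)/def2-SVP raises the barrier, counted from the reactant at its lowest located minimum, by 10.9 kcal/mol. With the second, in electronic energy in the gas phase, the change from B3LYP-D3(BJ)/def2-SVP to M06-2X/def2-TZVP//B3LYP-D3(BJ)/def2-SVP raises the barrier, counted from the reactant at its lowest located minimum, by 14.5 kcal/mol.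

A third functional closes the series: in electronic energy in the gas phase, the change from B3LYP-D3(BJ)/def2-SVP to PBE0-D3(BJ)/def2-SVP//B3LYP-D3(BJ)/def2-SVP raises the barrier, counted from the reactant at its lowest located minimum, by 8.9 kcal/mol.

How high, then, does the barrier stand at each of these levels? With the saddle point and the minima on both sides kept as optimised at B3LYP-D3(BJ)/def2-SVP, the barrier in electronic energy above the reactant at its lowest located minimum in the gas phase comes to 20.7 kcal/mol at B3LYP-D3(BJ)/def2-SVP, 21.4 kcal/mol at B3LYP/6-31G(d), 31.6 kcal/mol at M06-2X/6-311+G(d,p), 35.2 kcal/mol at M06-2X/def2-TZVP and 29.6 kcal/mol at PBE0-D3(BJ)/def2-SVP.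

What separates the two sides of the drawn step, the ring on the left and the chain with the sulfur fragment on the right? The geometry's own level assigns the step a reaction energy in electronic energy between the separate, relaxed molecules of the two sides at B3LYP-D3(BJ)/def2-SVP in the gas phase that comes to 11.0 kcal/mol. Beside it stands a reaction energy in electronic energy between the separate, relaxed molecules of the two sides at B3LYP/6-31G(d)//B3LYP-D3(BJ)/def2-SVP in the gas phase that comes to 5.4 kcal/mol. The second functional brings a reaction energy in electronic energy between the separate, relaxed molecules of the two sides at M06-2X/6-311+G(d,p)//B3LYP-D3(BJ)/def2-SVP in the gas phase that comes to 17.3 kcal/mol. In its other basis set it brings a reaction energy in electronic energy between the separate, relaxed molecules of the two sides at M06-2X/def2-TZVP//B3LYP-D3(BJ)/def2-SVP in the gas phase that comes to 20.1 kcal/mol. The third functional gives a reaction energy in electronic energy between the separate, relaxed molecules of the two sides at PBE0-D3(BJ)/def2-SVP//B3LYP-D3(BJ)/def2-SVP in the gas phase that comes to 22.2 kcal/mol.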